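I look at the groups first. Here is the step as drawn: `CC[N:3]=[N+:1]=[N-:4].C[C:7]#[C:9]c1cccnc1>>CC[n:3]1[n:1][n:4][c:7](C)[c:9]1-c1cccnc1`. N3 carries the ethyl group. C9 carries the pyridine ring, and C7 carries a methyl group. N1 stands in the middle of the azide and N4 at its end.

As drawn, from left to right, this step is a 1,3-dipolar cycloaddition of an azide to an alkyne.

Two bonds form, N3-C9 and N4-C7, and the product has a ring of five atoms. The ethyl and pyridine groups end up on neighbouring ring atoms.

How high is the climb? The forecaster judged that neither partner was activated. It expected the cost to come from bending the azide and the alkyne out of line. The forecaster assumed that the methyl group would make the alkyne sluggish. The neighbouring ethyl and pyridine groups should push the barrier up slightly.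

And the far end of the path? The forecaster expected a strongly exothermic step. It reasoned that two pi bonds were traded for two new sigma bonds. The finished triazole ring should add to the gain.

Now I commit to a convention. Energies are given in electronic energy at ωB97M-V/def2-TZVP//B3LYP-D3(BJ)/def2-SVP in the gas phase, unless something else is named, and a barrier is counted from the separated molecules.

I begin with the bare saddle point, and the calculation places it at a barrier of 19.7 kcal/mol in electronic energy above the separated molecules at ωB97M-V/def2-TZVP//B3LYP-D3(BJ)/def2-SVP in the gas phase. The blind forecast of 25.0 kcal/mol for the barrier in electronic energy above the separated molecules at ωB97M-V/def2-TZVP//B3LYP-D3(BJ)/def2-SVP in the gas phase was 5.3 kcal/mol too high.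

I move on to the vibrations. Zero-point energy is the vibrational energy that a molecule keeps even in its lowest state. With that term included, I have a barrier of 20.5 kcal/mol in electronic energy with zero-point energy above the separated molecules at ωB97M-V/def2-TZVP//B3LYP-D3(BJ)/def2-SVP in the gas phase. Going from electronic energy to electronic energy with zero-point energy at B3LYP-D3(BJ)/def2-SVP in the gas phase moves the barrier, counted from the separated molecules, by 0.8 kcal/mol, which counts as about the same.

Enthalpy is my next stop, and there I find a barrier of 20.0 kcal/mol in enthalpy above the separated molecules at ωB97M-V/def2-TZVP//B3LYP-D3(BJ)/def2-SVP in the gas phase.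

Free energy comes next: going from electronic energy to free energy (harmonic, 1 atm) at B3LYP-D3(BJ)/def2-SVP in the gas phase raises the barrier, counted from the separated molecules, by 14.1 kcal/mol. That leaves me with a barrier of 33.8 kcal/mol in free energy (harmonic, 1 atm) above the separated molecules at ωB97M-V/def2-TZVP//B3LYP-D3(BJ)/def2-SVP in the gas phase.

I turn to the low modes and reach a barrier of 34.2 kcal/mol in free energy (low modes after Grimme, 1 atm) above the separated molecules at ωB97M-V/def2-TZVP//B3LYP-D3(BJ)/def2-SVP in the gas phase.

The standard state is the final switch. With the low modes treated the same way, I arrive at a barrier of 32.3 kcal/mol in free energy (low modes after Grimme, 1 M) above the separated molecules at ωB97M-V/def2-TZVP//B3LYP-D3(BJ)/def2-SVP in the gas phase. The harmonic treatment stands at a barrier of 31.9 kcal/mol in free energy (harmonic, 1 M) above the separated molecules at ωB97M-V/def2-TZVP//B3LYP-D3(BJ)/def2-SVP in the gas phase.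

That settles the climb, so I follow the step to its end. The calculation gives a -64.1 kcal/mol reaction energy in electronic energy between the minima at the two ends of the path at B3LYP-D3(BJ)/def2-SVP in the gas phase. I note a -67.8 kcal/mol reaction energy in electronic energy between the minima at the two ends of the path at ωB97M-V/def2-TZVP//B3LYP-D3(BJ)/def2-SVP in the gas phase. I then have a -72.9 kcal/mol reaction energy in electronic energy between the separate, relaxed molecules of the two sides at ωB97M-V/def2-TZVP//B3LYP-D3(BJ)/def2-SVP in the gas phase. The blind forecast of -55.0 kcal/mol for the reaction energy in electronic energy between the separate, relaxed molecules of the two sides at ωB97M-V/def2-TZVP//B3LYP-D3(BJ)/def2-SVP in the gas phase was 17.9 kcal/mol too high.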